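`C[Si](C)(C)[C:3]1=[C:5](C)[CH2:9][S@@:6](=O)[O:7][CH2:4]1>>C[Si](C)(C)[C:3]([C:5](C)=[CH2:9])=[CH2:4].O=[S:6]=[O:7]`

`COC(=O)[C:3]1=[C:5](C)[CH2:9][S@@:6](=O)[O:7][CH2:4]1>>COC(=O)[C:3]([C:5](C)=[CH2:9])=[CH2:4].O=[S:6]=[O:7]`

The two reactions shown share their class: either one, taken from left to right as drawn, is a retro-hetero-Diels-Alder loss of sulfur dioxide from a sultine to a diene.

The trimethylsilyl member and the methoxycarbonyl member have the same six-membered ring on the left-hand side, running C3, C5, C9, S6, O7, C4 and back to C3, with a methyl group on C5 and an exocyclic oxygen on S6. That one ring compound is all that stands on the left of each reaction. On the right stand two molecules, an open-chain diene and sulfur dioxide. For both members the bond changes are the same. C9-S6 breaks and C4-O7 breaks, and the ring is gone. The carbon chain of the diene reads C4, C3, C5, C9. C3-C4 rises to a double bond, C9-C5 rises to a double bond, and C5-C3 drops to a single bond. O7-S6 rises to a double bond in the sulfur dioxide. The one change from member to member is the group on C3: a trimethylsilyl group, joined through silicon, or a methoxycarbonyl group, joined through its carbonyl carbon. On the left-hand side that group stands directly on the ring atom C3, an atom whose bonds change, next to C4 and C5. On the right-hand side it stands on the same atom, now an inner carbon of the diene.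

Lower means further towards the negative; at 1.0 kcal/mol or less apart, two reaction energies are too close to call; the four reaction energies are electronic energies, computed at B3LYP-D3(BJ)/def2-SVP; in the solvent model no structure is relaxed again: reactants and products stand as optimised in the gas phase; either member's reaction energy is a difference between the separate, relaxed molecules of the two sides: right-hand side less left-hand side.

The reaction energies in the gas phase are 18.0 kcal/mol (the trimethylsilyl member) and 16.9 kcal/mol (the methoxycarbonyl member); the methoxycarbonyl member's reaction energy is the lower of the two, by 1.1 kcal/mol.

Taken in a conductor-like polarizable continuum model of acetonitrile, the reaction energy is 19.4 kcal/mol in the trimethylsilyl member's case and 18.3 kcal/mol in the methoxycarbonyl member's, so that the methoxycarbonyl member lies 1.1 kcal/mol lower.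

Subtracting the trimethylsilyl member's reaction energy from the methoxycarbonyl member's gives the energy of a formal exchange: the methoxycarbonyl member's reaction forwards, the trimethylsilyl member's backwards.

Putting the conductor-like model of acetonitrile in place of the gas phase shifts the trimethylsilyl member's reaction energy by +1.4 kcal/mol and the methoxycarbonyl member's by +1.4 kcal/mol; the difference is -1.1 kcal/mol both times: unchanged to the tenth.

The count for this class covers 306 pairs built from 266 reactions: by size, reaction energies shift by 0.6 kcal/mol in the median and differences change by 0.3 kcal/mol; eight in ten differences change by no more than 0.7 kcal/mol; for the 159 pairs that can be ranked in the gas phase, the ranking in the conductor-like model of acetonitrile is the same in 140, reversed in none and too close to call in 19; the pairs counted for the class include this pair.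

On a further pair from this class, estimate the difference in the conductor-like model of acetonitrile by the one in the gas phase; eight times out of ten the two lie within 0.7 kcal/mol; the lower member stays the lower in 140 of 159 pairs that can be ranked; a difference changes by 0.3 kcal/mol in the median, a reaction energy on its own shifts by 0.6 kcal/mol: at least twice as much; the 0.7 kcal/mol reflects how the differences scatter, not how accurate the continuum model is.

In this pair the difference is the same to the tenth at both settings, within the rule's 0.7 kcal/mol; the methoxycarbonyl member stays the lower member, in the gas phase and in the conductor-like model of acetonitrile.

How often such an estimate holds was counted on some computed cases of the class; for further cases it may hold less often.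

Oxidised sulfur needs a larger basis than def2-SVP. The gas-phase reaction energies are better taken from ωB97M-V/def2-TZVP, which on the same geometries gives +11.0 kcal/mol for the trimethylsilyl member and +9.9 kcal/mol for the methoxycarbonyl member.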